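Which bonds have to be made and broken in `O=[C:7]=[CH2:4].FC[C:9]#[CH:8]>>O=[C:7]1[CH2:4][CH:8]=[C:9]1CF`, and what barrier does the calculation give for this step?

As drawn, from left to right, this step is a [2+2] cycloaddition of a ketene with an alkyne to a cyclobutenone.

The bonds to be made are C4-C8 and C7-C9, two new carbon-carbon single bonds. C4-C7 drops to a single bond, and C9-C8 drops to a double bond. Every atom of the two reactants reappears in the product, and as drawn none of their bonds breaks outright.

The ketene `[CH2:4]=[C:7]=O` is a chain of three heavy atoms: the oxygen is double-bonded to C7, and C7 is double-bonded to C4. C7 carries neither a hydrogen nor a substituent. C4 is the methylene end, with two hydrogens and no other group.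

The alkyne `[CH:8]#[C:9]CF` has a terminal triple bond. C8 is the terminal carbon and bears one hydrogen. C9 is the inner carbon of the triple bond and bears a fluoromethyl group. The fluorine and the carbon that holds it stand outside the bonds that change.

The pairing as drawn joins the methylene end C4 to the hydrogen-bearing alkyne carbon C8, and the central ketene carbon C7 to the substituted alkyne carbon C9.

The product `O=[C:7]1[CH2:4][CH:8]=[C:9]1CF` contains a new four-membered ring of C7, C4, C8 and C9. C7 is now a ring carbonyl carbon, C4 a ring methylene between C7 and C8, C8 a ring alkene carbon with its hydrogen, and C9 a ring alkene carbon with its fluoromethyl group.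

Both barriers are electronic energies in the gas phase, counted from the separated molecules, on geometries from B3LYP-D3(BJ)/def2-SVP.

-4.6 kcal/mol: by so much this step's barrier moves from B3LYP/def2-SVP, 29.3 kcal/mol, to B3LYP-D3(BJ)/def2-SVP, 24.7 kcal/mol.

In its class, 70 steps computed alike, the same change comes to -6.3 kcal/mol in the median and to between -8.0 kcal/mol and -4.7 kcal/mol in eight of ten: this step lies over the upper end of that span.

A next step of this class computed alike: its barrier at B3LYP/def2-SVP plus the class's median, give or take 1.7 kcal/mol, is what to expect at B3LYP-D3(BJ)/def2-SVP: it held in eight of ten or more of these steps.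

On this step itself 29.3 kcal/mol with the median added gives 23.0 kcal/mol, 1.7 kcal/mol from the 24.7 kcal/mol at B3LYP-D3(BJ)/def2-SVP: within that allowance; that allowance is the span's longer side: a step can lie beyond the nearer end of the span and within the allowance; taken as it is, the barrier at B3LYP/def2-SVP misses that at B3LYP-D3(BJ)/def2-SVP by 4.6 kcal/mol; this step is itself among the 70 steps counted.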